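`C[C:5](=[O:9])/[CH:8]=[C:3](/c1ccccc1F)[CH3:7]`

The carbonyl carbon C5 carries a methyl group and the oxygen O9, and it is joined to the vinylic carbon C8. C8 is doubly bonded to C3, which bears a fluorophenyl ring and the methyl carbon C7, and H7 is one of the hydrogens on C7. The reaction as drawn is `C[C:5](=[O:9])/[CH:8]=[C:3](/c1ccccc1F)[CH3:7]>>C/[C:5]([OH:9])=[CH:8]/[C:3](c1ccccc1F)=[CH2:7]`. As drawn, from left to right, this step is a [1,5] sigmatropic shift of hydrogen from a methyl group, cis to the carbonyl group, to the oxygen of an enone or enal, giving a dienol. H7-C7 breaks and H7-O9 forms. C3-C8 drops to a single bond, as does C5-O9, while C7-C3 and C8-C5 rise to double bonds.

From the structures one would expect H7 to pass from C7 to O9 in one cyclic motion with no intermediate, along a single continuous stage. The forecaster reasoned that both changes at H7 shared one transition state, so it expected them to run together. The forecaster mistook the methyl carbon, which is allylic, for an unactivated one, and judged that this carbon and the bent path of the hydrogen would set the height of the barrier. It reasoned that a dienol would be less stable than the enone, so the transition state should resemble the dienol and lie late.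

Unless something else is named, an energy here is an electronic energy at B3LYP-D3(BJ)/def2-SVP in the gas phase and a barrier is counted from the minimum at the reactant end of the path. The bond orders are of Wiberg's kind, in the IAO basis and the charges are IAO charges. How many stages does the path have? The blind forecast that the path would run in one stage holds: the path has a single stage.

Attention goes to H7 between C7 and O9: once 2% of the stretch of the path in which the bonds change lies behind, the electronic energy at B3LYP-D3(BJ)/def2-SVP in the gas phase has come to 9.7 kcal/mol above the minimum at the reactant end of the path; H7-O9 measures 1.80 Å (bond order 0.05), H7-C7 measures 1.10 Å (0.87). Where does the transition state lie? 42% of the stretch of the path in which the bonds change lies before the transition state. The blind forecast that the transition state would be late does not hold: the two forming and breaking bonds have made 53% of their change in bond order at the transition state, on average: by that measure (under 40% early, over 60% late) it is central; where it lies on the way, in per cent of the stretch, is another measure.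

The height of this saddle comes out as a barrier of 29.1 kcal/mol at ωB97M-V/def2-TZVP//B3LYP-D3(BJ)/def2-SVP in the gas phase, in electronic energy, above the minimum at the reactant end of the path. The path's own profile has a barrier of 26.6 kcal/mol at B3LYP-D3(BJ)/def2-SVP in the gas phase, in electronic energy, above the minimum at the reactant end of the path. The blind forecast of 34.0 kcal/mol for the barrier in electronic energy above the minimum at the reactant end of the path at B3LYP-D3(BJ)/def2-SVP in the gas phase came out 7.4 kcal/mol too high.

Do H7-C7 and H7-O9 change together, or one behind the other? The blind forecast that the two bonds would change together along the path is left without a verdict here.

Beyond the saddle point the view returns to H7-O9 and H7-C7: once 73% of the stretch of the path in which the bonds change lies behind, the electronic energy at B3LYP-D3(BJ)/def2-SVP in the gas phase has come to 17.7 kcal/mol above the minimum at the reactant end of the path; H7-O9 measures 0.99 Å (bond order 0.73), H7-C7 measures 1.74 Å (0.11). From the point at 73% of that stretch the energy has 6.8 kcal/mol yet to fall to the minimum at the product end of the path. The calculation gives a reaction energy of 10.9 kcal/mol at B3LYP-D3(BJ)/def2-SVP in the gas phase, in electronic energy, between the minima at the two ends of the path.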